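`C/[CH:2]=[C:6](C)\[CH:3]=[CH:7]\O`

Look at the open chain with me. The forecaster thought at once of a ring closure of a four-carbon chain, C2 through C6 and C3 to C7. You can read the skeleton off the reactant `C/[CH:2]=[C:6](C)\[CH:3]=[CH:7]\O` and the product `C[C@H:2]1[C:6](C)=[CH:3][C@H:7]1O`. C2 bears a methyl group, C6 bears another, and C7 bears the hydroxyl group. Which bonds must change? C7-C2 forms, and that closes a ring of four atoms. C6-C2 drops to a single bond. C6-C3 rises to a double bond. C7-C3 drops to a single bond.

How did the reasoning go on from there? The forecaster reasoned that closing an open chain into a four-membered ring should cost energy. It reasoned that the product would lie above the reactant, so the barrier should be large. The forecaster thought that the chain would first have to curl up at some cost, and that the methyl groups and the hydroxyl group would get in each other's way as the ends approach. The hydroxyl group on C7 might ease the closure somewhat, but the forecaster judged that this would leave the basic view unchanged. On the geometry, the forecaster pictured a new bond that would still be long yet clearly interacting. On the position, the forecaster argued that a product above the reactant should pull the transition state toward the product side.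

Now to the saddle point itself. What does the new bond look like there? The calculation gives C7-C2 measuring 2.19 Å at the transition state, against C7-C2 measuring 1.58 Å at the product end of the path. A word on terms: by bond order is meant the Wiberg bond order in the IAO basis, by charge the IAO charge, at B3LYP-D3(BJ)/def2-SVP. The calculation finds a C7-C2 bond order of 0.48 at the transition state, and C7-C2 has covered 48% of the way to its product bond order. Around the ring it gives a C6-C2 bond order of 1.33, a C6-C3 bond order of 1.52 and a C7-C3 bond order of 1.31. Do the two ends take on charge? The calculation gives C2 with a charge of -0.17 e and C7 with a charge of 0.10 e. The motion across the saddle point has a single imaginary frequency of 472i cm-1, and the path has a single stage.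

You now need energies, and a convention for them: energies are given in electronic energy at ωB97M-V/def2-TZVP//B3LYP-D3(BJ)/def2-SVP in the gas phase, unless something else is named, and a barrier is counted from the minimum at the reactant end of the path. How high is the climb? By the calculation, the same saddle point gives a barrier in electronic energy above the minimum at the reactant end of the path in the gas phase of 38.5 kcal/mol at B3LYP-D3(BJ)/def2-SVP, 40.4 kcal/mol at M06-2X/def2-TZVP and 39.0 kcal/mol at ωB97M-V/def2-TZVP. And where does the cyclobutene end up? The calculation gives a reaction energy of 6.5 kcal/mol in electronic energy between the minima at the two ends of the path at ωB97M-V/def2-TZVP//B3LYP-D3(BJ)/def2-SVP in the gas phase.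

Take the items one at a time. On the barrier: the blind forecast of 42.0 kcal/mol for the barrier in electronic energy above the minimum at the reactant end of the path at ωB97M-V/def2-TZVP//B3LYP-D3(BJ)/def2-SVP in the gas phase came out 3.0 kcal/mol too high. On the length of the new bond: the blind forecast of 2.14 Å for C7-C2 at the transition state came out 0.05 Å too short, which counts as a hit. On the position of the transition state: the blind forecast that the transition state would be late does not hold: the transition state is central.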